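`C=C(c1ccc(C(F)(F)F)cc1)/[CH:6]=[CH:9]\[CH:4]=[CH:5]/[CH3:7]>>C=C(c1ccc(C(F)(F)F)cc1)[CH2:6]/[CH:9]=[CH:4]\[CH:5]=[CH2:7]`

`C=C(O[Si](C)(C)C)/[CH:6]=[CH:9]\[CH:4]=[CH:5]/[CH3:7]>>C=C(O[Si](C)(C)C)[CH2:6]/[CH:9]=[CH:4]\[CH:5]=[CH2:7]`

Read from left to right, both reactions drawn here are of one class: each is a [1,5]-sigmatropic hydrogen shift.

What stays the same in the 4-(trifluoromethyl)phenyl member and the trimethylsiloxy member is the chain: seven carbons in an open line with three conjugated carbon-carbon double bonds, capped by a methyl group on the C7 side and by an unlabelled methylene carbon on the other side. Starting from the methyl group, the atoms run C7, C5, C4, C9, C6, then an unlabelled carbon that carries the varied group, then the unlabelled terminal methylene.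

The reacting atoms are the same in both reactions. The H7-C7 bond breaks and the H7-C6 bond forms, which takes H7 from C7 over to C6. Along the stretch between them, C7-C5 rises to a double bond; C4-C9 rises to a double bond; C5-C4 drops to a single bond; C9-C6 drops to a single bond.

One group is changed, and it sits on the unlabelled carbon next to C6, the atom that gains H7. In the 4-(trifluoromethyl)phenyl member this group is a benzene ring bonded to the chain through one ring carbon, with a trifluoromethyl group on the ring carbon para to that one. In the trimethylsiloxy member it is an oxygen bonded to the chain, and that oxygen carries a silicon atom with three methyl groups.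

Each product is again an open chain of seven carbons, and the varied group stays on its carbon. C6 is now a methylene carbon holding the former H7, standing between the substituted carbon and C9, and C7 is a terminal methylene at the end of a conjugated diene.

The barriers are given in electronic energy, in the gas phase; one set of geometries, from B3LYP-D3(BJ)/def2-SVP, serves both levels; for either member a barrier is the height above the reactant at its lowest located minimum; gaps of 1.0 kcal/mol or less are left uncalled.

For the 4-(trifluoromethyl)phenyl member the barrier at M06-2X/def2-TZVP is 40.0 kcal/mol, for the trimethylsiloxy member it is 41.3 kcal/mol; the gap is 1.3 kcal/mol, and the lower barrier is the 4-(trifluoromethyl)phenyl member's.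

The 4-(trifluoromethyl)phenyl member comes to a barrier of 40.0 kcal/mol at ωB97M-V/def2-TZVP, the trimethylsiloxy member to one of 40.7 kcal/mol: 0.7 kcal/mol apart, and so too close to call.

From M06-2X/def2-TZVP to ωB97M-V/def2-TZVP the 4-(trifluoromethyl)phenyl member's barrier moves by 0.0 kcal/mol and the trimethylsiloxy member's by -0.6 kcal/mol; the gap, the trimethylsiloxy member's barrier less the 4-(trifluoromethyl)phenyl member's, goes from +1.3 kcal/mol to +0.7 kcal/mol: a move of 0.6 kcal/mol.

With 243 pairs of 139 reactions of this class counted, a single barrier moves by a median of 0.2 kcal/mol, the gap of a pair by a median of 0.2 kcal/mol, signs left aside; eight of ten gaps stay within 0.5 kcal/mol; of the 111 pairs whose gap is called at M06-2X/def2-TZVP, the order at ωB97M-V/def2-TZVP is the same in 102, the reverse in none and too close to call in 9; the class's count takes in this pair too.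

Where a further pair of the class comes in, the gap at ωB97M-V/def2-TZVP is usually found within 0.5 kcal/mol of the gap at M06-2X/def2-TZVP; a single barrier moves no further here than a gap: 0.2 kcal/mol in the median against 0.2 kcal/mol; none of these numbers says how accurate either level is.

This pair's own move of the gap, 0.6 kcal/mol, lies beyond the 0.5 kcal/mol that covers eight cases of ten; the pair's order, called at M06-2X/def2-TZVP, comes too close to call at ωB97M-V/def2-TZVP.

How often such an estimate holds was counted on some computed cases of the class; for further cases it may hold less often.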